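How does this reaction run, and how high is its barrier: `[H]/N=[C:6](\[O:7]C)[CH:2]=[CH2:3]>>C[O:7][CH2:3][CH:2]=[C:6]=N`?

Let us take it slowly, starting with what the drawing tells us. On the left, C6 carries three things: the nitrogen, doubly bonded and bearing its hydrogen; the oxygen O7, which bears a methyl group; and the vinyl group, attached through C2. C2 carries one hydrogen, and C3 is the terminal methylene of the vinyl group. As drawn, C3 has no bond to any heteroatom. On the right, O7 with its methyl group sits on C3, and C6 has become the middle atom of a cumulated chain, with double bonds to C2 and to the nitrogen.

So the drawing tells us which bonds must change. C3-O7 forms and C6-O7 breaks. C2-C3 drops to a single bond, and C6-C2 rises to a double bond. No bond to hydrogen changes, and the methyl group stays on O7 throughout. The atoms C6, C2, C3 and O7 make up the ring of four atoms at the transition state.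

Before any number comes in, let us hear what a forecaster reasoned from the structures alone. The forecaster reasoned that O7 could bind C3 with a lone pair while its bond to C6 loosened. That should allow a single stage through one transition state, with no ion pair or separate intermediate. The forecaster expected a costly four-center geometry, since the oxygen would have to span the allylic unit with its old bond partly broken. The forecaster judged the conjugated reactant to be better stabilized than the cumulated product, so the step would run uphill. It reasoned that an uphill step would place the transition state late, close to the product side. The forecaster argued that the cumulated product would need the bond at C6 largely gone before C3 could capture the oxygen; it therefore expected C6-O7 to change ahead of C3-O7.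

Now we can walk along the path and compare. Unless something else is named, an energy here is an electronic energy at B3LYP-D3(BJ)/def2-SVP in the gas phase, and a barrier is counted from the minimum at the reactant end of the path. Bond orders are Wiberg bond orders in the IAO basis. We will stay on the stretch of the path where the bonds change, and at each stop we will note the position, the energy, and the two carbon-oxygen contacts of O7. Keep two questions in mind. Where does the transition state lie, and do those two contacts change as a pair or one after the other?

Start by looking at O7 between its two carbons: at 4% of the stretch of the path in which the bonds change the electronic energy at B3LYP-D3(BJ)/def2-SVP in the gas phase is 29.7 kcal/mol above the minimum at the reactant end of the path, with C3-O7 at 2.31 Å (bond order 0.02), C6-O7 at 1.46 Å (0.93).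

Next comes the top of the climb. Where does it lie? The transition state comes at 51% of the stretch of the path in which the bonds change. The climb to that saddle point comes out as a barrier in electronic energy above the minimum at the reactant end of the path at B3LYP-D3(BJ)/def2-SVP in the gas phase that comes to 71.4 kcal/mol. Beside it stands a barrier in electronic energy above the minimum at the reactant end of the path at ωB97M-V/def2-TZVP//B3LYP-D3(BJ)/def2-SVP in the gas phase that comes to 74.4 kcal/mol. The blind forecast of 45.0 kcal/mol for the barrier in electronic energy above the minimum at the reactant end of the path at B3LYP-D3(BJ)/def2-SVP in the gas phase lies 26.4 kcal/mol under the calculated value. The blind forecast that the transition state would be late does not hold: judged by how far the bond changes have come, the transition state is central.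

Now for the second question, on the two carbon-oxygen bonds. The useful marker for each is the place on the stretch where it has gone through the midpoint of its change. C6-O7 is half changed at 48% of the stretch of the path in which the bonds change, and C3-O7 is half changed at 51% of that stretch. The blind forecast that C6-O7 would change before C3-O7 along the path stays open: the calculation does not settle it. For the path as a whole, the forecast that the path would run in one stage holds: along the path the bonds change in one stage.

Let us go on along the path and look at O7 once more: at 98% of the stretch of the path in which the bonds change the electronic energy at B3LYP-D3(BJ)/def2-SVP in the gas phase is 37.4 kcal/mol above the minimum at the reactant end of the path, with C3-O7 at 1.45 Å (bond order 0.93), C6-O7 at 2.18 Å (0.07). The point at 98% of that stretch is not the path's end: its energy stands 16.0 kcal/mol above the minimum at the product end of the path. The step as a whole comes with a 21.4 kcal/mol reaction energy in electronic energy between the minima at the two ends of the path at B3LYP-D3(BJ)/def2-SVP in the gas phase.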